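`COc1nc[c:2]([N:9]=[N+:3]=[N-:6])[n:5][cH:1]1>>COc1nc[c:2]2[n:5]([cH:1]1)[n:6][n:3][n:9]2`

`c1c[n:5][c:2]([N:9]=[N+:3]=[N-:6])cn1>>c1c[n:5]2[n:6][n:3][n:9][c:2]2cn1`

As drawn, from left to right, either reaction is an azide-tetrazole ring closure.

One group separates the two drawings: the methoxy member carries a methoxy group on a ring carbon, and the hydrogen member carries a plain hydrogen on that same carbon. That carbon stands directly across the ring from C2, two ring bonds away from N5, and it is none of the atoms that change partners. Each starting material is a pyrazine, a six-membered ring with two nitrogens set opposite each other. An azide hangs on C2. Read along the chain: N9 sits on C2, N3 in the middle carries the formal plus charge, and N6 at the free end carries the formal minus charge. N5 is the ring nitrogen beside C2. The N5-N6 bond forms, and nothing is drawn as breaking. C2-N9 gains double-bond character. The new ring closes through C2, N5, N6, N3 and N9, and the formal charges are gone. Each product has two fused rings, a five-membered ring of four nitrogens and one carbon on the six-membered ring. The methoxy group stays on its carbon in the methoxy member's product, and the hydrogen stays on that carbon in the hydrogen member's.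

Both kinds of energy rest on the geometries computed at B3LYP-D3(BJ)/def2-SVP, and the harmonic frequencies are computed there too; two barriers that lie 1.0 kcal/mol or less apart count as too close to call; for either member a barrier is the height above the reactant at its lowest located minimum; all barriers here come from one level, B3LYP-D3(BJ)/def2-SVP, in the gas phase; 298.15 K and 1 atm, ideal gas, are the conditions of the free energies.

In electronic energy, the methoxy member has a barrier of 23.5 kcal/mol and the hydrogen member one of 21.6 kcal/mol; the gap is 1.9 kcal/mol, and the lower barrier is the hydrogen member's.

In free energy the barrier is 23.8 kcal/mol for the methoxy member and 21.9 kcal/mol for the hydrogen member: the hydrogen member has the lower barrier, by 1.9 kcal/mol.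

With the change of the kind of energy the methoxy member's barrier moves by +0.3 kcal/mol and the hydrogen member's by +0.3 kcal/mol: taken as the hydrogen member's barrier less the methoxy member's, the gap is -1.9 kcal/mol before the change and after, the same to the tenth.

Over 442 counted pairs, made of 386 reactions of this class, a single barrier moves by a median of 0.3 kcal/mol, the gap of a pair by a median of 0.1 kcal/mol, signs left aside; eight of ten gaps stay within 0.3 kcal/mol; of the 85 pairs whose gap is called in electronic energy, the order in free energy is the same in 82, the reverse in none and too close to call in 3; the count takes in this pair too.

Where a further pair of the class comes in, what the gap is in electronic energy serves as the estimate in free energy, and eight of ten stay within 0.3 kcal/mol of that; a single barrier is another matter: its median move, 0.3 kcal/mol, is at least twice the gap's, 0.1 kcal/mol; the 0.3 kcal/mol comes from the spread of the gaps' moves and says nothing of the error of the harmonic treatment.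

This pair's own move of the gap, 0.0 kcal/mol, lies within the 0.3 kcal/mol that covers eight cases of ten; the hydrogen member has the lower barrier in electronic energy and in free energy alike: the order holds.

How often such an estimate holds was counted on some computed cases of the class; for further cases it may hold less often.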